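In the structures as drawn, `CO[C@H]1Cc2c(ccs2)C2(CC[N:6](CC2)CC=C(C)C)O1.[CH3:7][Br:9]>>CO[C@H]1Cc2sccc2[C@]2(CC[N@@+:6](CC=C(C)C)([CH3:7])CC2)O1.[Br-:9]`, N6 is a ring nitrogen of the substrate with three carbon groups on it: two ring carbons and the methylene carbon of an open chain that holds a double bond. C7 is a methyl carbon that bears Br9 and three hydrogens. As drawn, the step is an SN2 attack on an alkyl halide by a tertiary amine.

Which bonds change? N6-C7 forms and C7-Br9 breaks. In the product N6 carries four carbon groups and a positive charge, and Br9 is a bromide anion.

How hard should this be? From the structures one would expect the cost to lie in charge separation, with two neutral partners giving an ion pair. The forecaster reasoned that only electrostatic attraction inside the forming ion pair would pay for that separation. It thought that the three alkyl groups on N6 would help stabilise the growing positive charge. The forecaster judged that a good nucleophile and a good leaving group would not remove that cost.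

What should the transition state look like? The forecaster reasoned that separating the charges would need a stretched C7-Br9. It expected the three groups on N6 to favour a longer forming N6-C7 bond.

How far apart are the reacting atoms? The computation finds C7-Br9 measuring 1.94 Å at the path's reactant end. Next comes lengths of 2.02 Å for N6-C7 and 2.42 Å for C7-Br9 at the transition state. Beside these stands N6-C7 at 1.49 Å at the end of the path. Concerning the nitrogen side, the blind forecast of 2.12 Å for N6-C7 in the transition structure was 0.10 Å too long. The forecast of 2.42 Å for C7-Br9 came out right to the printed digit.

What bonding links these atoms? Charges and Wiberg bond orders were computed with GFN2-xTB. The same structure shows an N6-C7 bond order of 0.33 in the transition structure and a C7-Br9 bond order of 0.60.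

Which partner gives electrons? The substrate has given up charge at the saddle point, and the bromomethane has taken up charge at the saddle point.

How high is the step? A neural network potential named OrbMol v2 yielded the energies and coordinates. Gas-phase electronic energy is meant, measured from the complex of the two partners, unless noted. The climb comes out as a barrier of 23.8 kcal/mol. The blind guess of 17.0 kcal/mol for the barrier turned out 6.8 kcal/mol too low. The path started from a single starting conformer. The potential was fitted to ωB97M-V/def2-TZVPD.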